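Let us start with what you can read off the drawings. One partner is `C[C:2](=O)[OH:8]`: its carbon C2 carries a methyl group, a doubly bonded oxygen and the hydroxyl oxygen O8. The other partner is `C/[CH:4]=[CH:9]\N`: C9 carries the amino group, C4 carries a methyl group, and a double bond joins the two carbons. The product is `CC(=O)[C@H](N)[C@H](C)O`.

What has to happen to get there? C2-C9 forms. O8-C4 forms. C2-O8 breaks. C9-C4 drops to a single bond. The hydroxyl group ends up on the carbon with the methyl group and the acetyl group on the carbon with the amino group, and the reacting atoms make a ring of four atoms at the transition state.

What would you say with nothing but these drawings? The forecaster reasoned that a four-centre exchange of this kind should be electronically awkward. It reasoned that an intact hydroxyl group should be a poor leaving group from an acyl carbon. It thought that the amino group should push density toward C4, so that the oxygen would land on a carbon ill suited to receive it. On that account the forecaster expected a barrier above that of an ordinary addition to a carbonyl group. The forecaster argued that C2 should be the one electrophilic centre at hand, so that the link from C2 to C9 would advance before the link from C2 to O8 gives way. It pictured a region beyond the saddle point where the new carbon-carbon link would exist while the hydroxyl group would still sit on C2, and it expected two stages for that reason. The forecaster judged that the transition state would be central.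

Now walk along the path with me. Two conventions come in here: what follows is electronic energy at B3LYP-D3(BJ)/def2-SVP in the gas phase wherever nothing else is named, with each barrier counted from the complex of the two partners, and by bond order is meant the Wiberg bond order in the IAO basis, by charge the IAO charge.

Where do the four atoms stand near the reactant end? Look at the two gaps across the ring and at the bond from C2 to its hydroxyl oxygen: at 2% of the stretch of the path in which the bonds change the electronic energy at B3LYP-D3(BJ)/def2-SVP in the gas phase is 29.4 kcal/mol above the complex of the two partners, with C2-C9 at 2.34 Å (bond order 0.07), O8-C4 at 2.38 Å (0.01), C2-O8 at 1.37 Å (1.03).

How high is the top? The calculation gives a 62.1 kcal/mol barrier in electronic energy above the complex of the two partners at B3LYP-D3(BJ)/def2-SVP in the gas phase. On the same geometry a second level yields a 61.4 kcal/mol barrier in electronic energy above the complex of the two partners at ωB97M-V/def2-TZVP//B3LYP-D3(BJ)/def2-SVP in the gas phase. As to the height, the blind forecast of 48.0 kcal/mol for the barrier in electronic energy above the complex of the two partners at B3LYP-D3(BJ)/def2-SVP in the gas phase came out 14.1 kcal/mol too low.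

And where on the path is that top? The blind forecast that the transition state would be central holds: judged by how far the bond changes have come, the transition state is central.

Next, keep your eye on the same three distances on the product side of the summit. In the computed path, at 73% of the stretch of the path in which the bonds change the electronic energy at B3LYP-D3(BJ)/def2-SVP in the gas phase is 37.4 kcal/mol above the complex of the two partners, with C2-C9 at 1.61 Å (bond order 0.86), O8-C4 at 1.63 Å (0.81), C2-O8 at 1.84 Å (0.31).

Does the oxygen leave C2 in a separate act from its arrival at C4? Here the answer is that along the path O8-C4 and C2-O8 change together. Regarding the number of stages, the blind forecast that the path would run in two stages does not hold: the path runs in one stage.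

That leaves the sequence of the carbon-carbon link and the departure of the oxygen. The forecast that C2-C9 would change before C2-O8 along the path has the numbers leaning in its favour: they put C2-C9 ahead, though not by enough on every measure for a firm call.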